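On the left, an ethyl group sits on the nitrile carbon and a methyl group sits on a ring alkene carbon: `CC[C:2]#[N+:10][CH-:5][C:4]1=[C:6]([CH3:8])CCCC1>>CC/[CH:2]=[N:10]/[CH:5]=[C:4]1/CCCC[C:6]1=[CH2:8]`. As drawn, from left to right, this step is a [1,6] shift of hydrogen from a methyl group, cis to the dipole on the far carbon of the vinyl group, to the nitrile carbon of a C-vinyl nitrile ylide, giving a 2-azatriene. The reactant has a formal positive charge on N10 and a formal negative charge on C5, and C2 is triple-bonded to N10. C2 carries the ethyl group. C5 carries one hydrogen and is joined to C4, a member of the six-membered ring. C4 is double-bonded to C6, and C6 bears the methyl carbon C8. The remaining four ring atoms are methylene groups. In the product, N10 and C5 carry no formal charge, and C2 is double-bonded to N10 and carries the ethyl group and the former H8. The H8-C8 bond breaks and the H8-C2 bond forms. C8 is left as a methylene end outside the ring, where C8-C6 rises to a double bond. C6-C4 drops to a single bond within the ring. C4-C5 rises to a double bond. The structures are the gas-phase ones throughout, and a solvent model is laid on them in single-point calculations; every barrier here is an electronic energy at B3LYP-D3(BJ)/def2-SVP; a barrier is counted from the reactant at its lowest located minimum. In a conductor-like polarizable continuum model of acetonitrile this step's barrier is 15.0 kcal/mol; in the SMD (solvation model based on density) continuum model of acetonitrile it is 15.7 kcal/mol; the shift with the change of model is +0.7 kcal/mol. Among the steps counted for the class, 166 in all, the median shift of the barrier is +0.6 kcal/mol; eight of ten lie between +0.5 kcal/mol and +0.8 kcal/mol; this step is one of the counted; it lies within that span. For a further step that belongs to this class, add 0.6 kcal/mol to the value in the conductor-like model of acetonitrile, and the result estimates that step's barrier in the SMD model of acetonitrile; the margin that goes with the estimate is 0.2 kcal/mol, the span's greatest distance from the median; the margin tells how well the one model's barrier can stand in for the other's, nothing on either model's accuracy. This step's barrier by the rule is 15.0 kcal/mol plus 0.6 kcal/mol, which is 15.6 kcal/mol, and the calculation in the SMD model of acetonitrile has 15.7 kcal/mol; the two lie 0.1 kcal/mol apart, inside the margin; the barrier in the conductor-like model of acetonitrile, left as it is, lies 0.7 kcal/mol from the value computed in the SMD model of acetonitrile.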